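`Br[C:7]#[N+:8][O-:4].c1coc([CH:3]=[S:5])n1`

Look at one position only: C3, the carbon of the carbon-sulfur double bond. Four groups are tried on it, in this order: oxazol-2-yl, ethyl, hydrogen and methyl. The other molecule is the same in every case, `[O-:4][N+:8]#[C:7]Br`, with bromine on C7, a triple bond from C7 to N8, a formal positive charge on N8 and a formal negative charge on O4. Keep the drawing in front of you. Here is the reaction with the oxazol-2-yl group on C3: `Br[C:7]#[N+:8][O-:4].c1coc([CH:3]=[S:5])n1>>Br[C:7]1=[N:8][O:4][C@@H:3](c2ncco2)[S:5]1`. The partners in the other three members are `CCC=S`, `C=S` and `CC=S`.

What do all four share? Read the drawing from left to right. C7-S5 forms, O4-C3 forms, and a ring of five atoms closes: C3, O4, N8, C7 and S5. S5-C3 drops to a single bond. C7-N8 is drawn triple on the left and double on the right. Every product keeps its bromine on C7. In all four members the reacting atoms form a ring of five atoms at the transition state.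

Where does the difference sit? Right on a reacting atom. The varied group is bonded directly to C3, the carbon that takes up the new bond to O4. C3 is also bonded to S5, the atom that takes up the new bond to C7.

How do the members sort as drawn? The hydrogen member stands apart: C3 has two hydrogens, and in the product it is a methylene carbon in the ring. The other three each have one hydrogen on C3 and a group bonded through carbon, and their products are drawn with a stereocentre at C3. Within those three, the ethyl and methyl groups are open groups of two carbons and one carbon. The oxazol-2-yl group is a ring of five atoms of its own, joined to C3 through the ring carbon that lies between its nitrogen and its oxygen.

That leaves two open questions for you. How high is the barrier for each member? And which other quantities change from member to member alongside it?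

For this you need energies. The level is ωB97M-V/def2-TZVP//B3LYP-D3(BJ)/def2-SVP in the gas phase and the energies are given in electronic energy, unless something else is named; a barrier is counted from the separated molecules. So how high are the barriers? In the calculation, in rising order of the barrier in electronic energy above the separated molecules at ωB97M-V/def2-TZVP//B3LYP-D3(BJ)/def2-SVP in the gas phase: the hydrogen member, 0.9 kcal/mol; the ethyl member, 2.1 kcal/mol, and the methyl member, 2.2 kcal/mol, and the oxazol-2-yl member, 2.5 kcal/mol, about the same. What is the spread? The computed answer is a range of 1.6 kcal/mol between the lowest and the highest value of the barrier in electronic energy above the separated molecules at ωB97M-V/def2-TZVP//B3LYP-D3(BJ)/def2-SVP in the gas phase in the series. Beside it the calculation places a range of 1.0 kcal/mol between the lowest and the highest value of the barrier in electronic energy above the separated molecules at B3LYP-D3(BJ)/def2-SVP in the gas phase in the series.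

Now take one quantity at a time. Begin with the bond to sulfur: how long is C7-S5 at the saddle point? In the optimised structures, in rising order of the length of C7-S5 at the transition state: the oxazol-2-yl member, 2.44 Å; the ethyl member, 2.53 Å, and the methyl member, 2.53 Å, and the hydrogen member, 2.55 Å, about the same.

And the other forming bond, O4-C3? The optimised structures have O4-C3 at 2.53 Å at the transition state of the oxazol-2-yl member and O4-C3 at 2.43 Å at the transition state of the ethyl member. The remaining two members stand at O4-C3 at 2.36 Å at the transition state of the hydrogen member and O4-C3 at 2.39 Å at the transition state of the methyl member.

Lengths are one measure. What about the change in the bonds themselves? For that you need one definition: by bond order is meant the Wiberg bond order in the IAO basis, at B3LYP-D3(BJ)/def2-SVP. Where on the path does the saddle point lie? In these calculations, the transition state is early in all four members.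

How far have the new bonds come? The two forming bonds have made 20% of their change in bond order on average at the transition state of the oxazol-2-yl member, and the two forming bonds have made 19% of their change in bond order on average at the transition state of the ethyl member. The two forming bonds have made 19% of their change in bond order on average at the transition state of the hydrogen member, and the two forming bonds have made 20% of their change in bond order on average at the transition state of the methyl member.

Now set the two forming bonds side by side: how evenly do they change? Computed for all four, in rising order of the synchronicity at the transition state: the oxazol-2-yl member, 0.75; the ethyl member, 0.93, and the methyl member, 0.94, and the hydrogen member, 0.97, about the same. The hydrogen member has one fact of its own: C7-S5 and O4-C3 are about equally far along at the transition state of the hydrogen member.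

One quantity remains: the reaction energy. Closing the ring comes out at a reaction energy for the oxazol-2-yl member of -50.7 kcal/mol in electronic energy between the separate, relaxed molecules of the two sides at ωB97M-V/def2-TZVP//B3LYP-D3(BJ)/def2-SVP in the gas phase. Next comes a reaction energy for the ethyl member of -55.9 kcal/mol in electronic energy between the separate, relaxed molecules of the two sides at ωB97M-V/def2-TZVP//B3LYP-D3(BJ)/def2-SVP in the gas phase. The calculation then has a reaction energy for the hydrogen member of -56.3 kcal/mol in electronic energy between the separate, relaxed molecules of the two sides at ωB97M-V/def2-TZVP//B3LYP-D3(BJ)/def2-SVP in the gas phase. Beside these stands a reaction energy for the methyl member of -55.2 kcal/mol in electronic energy between the separate, relaxed molecules of the two sides at ωB97M-V/def2-TZVP//B3LYP-D3(BJ)/def2-SVP in the gas phase.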